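What did the forecaster think, class, on seeing this drawing: `CC(=O)[C:6](C)=[N+:4]=[N-:5].FC(F)[C:7]#[CH:3]>>CC(=O)[C@:6]1(C)[N:4]=[N:5][C:7](C(F)F)=[CH:3]1`? The forecaster thought of the diazo group as a three-atom unit with C6 and N5 at its ends, and it pictured the alkyne as the two-atom partner.

Read the drawing with me. C6 carries a methyl group and an acetyl group, C7 carries a difluoromethyl group, and C3 is the bare end of the triple bond. Two bonds form, C6-C3 and N5-C7, and they close a ring of five atoms. As drawn, from left to right, this step is a 1,3-dipolar cycloaddition of a diazo compound to an alkyne. Here partner A is `CC(=O)[C:6](C)=[N+:4]=[N-:5]`, which bears N4, N5 and C6, and partner B is `[CH:3]#[C:7]C(F)F`, which bears C3 and C7.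

How high should the barrier be, judging from the structures alone? The forecaster reasoned that the acetyl group would draw charge from C6 and make that end less nucleophilic. That should push the barrier up. It expected the difluoromethyl group to make the alkyne electron-poor and to offset part of that push. The forecaster judged that the barrier would come from weighing the one effect against the other.

And the two new bonds at the transition state? The forecaster reasoned that C6 would be the nucleophilic end and that C3 would be the softer acceptor site. It expected C6-C3 to be the shorter of the two and N5-C7 to be considerably longer. Both should still be a long way from their final single-bond lengths, and the forecaster pictured the alkyne as bent only a little. The forecaster concluded that the transition state would be early.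

Now you open the calculation. The path has a single stage, and its saddle point has a single imaginary frequency of 450i cm-1. C6-C3 makes up 59% of the stretching of the two forming bonds in the imaginary mode, and N5-C7 makes up 41% of the stretching of the two forming bonds in the imaginary mode.

Take the new carbon-carbon bond: the calculation has a C6-C3 distance of 1.50 Å at the product end of the path and a C6-C3 distance of 2.19 Å at the transition state. The forecast of 2.25 Å for C6-C3 turned out 0.06 Å too long, which counts as a hit. And the nitrogen-carbon bond? The optimised structures give an N5-C7 distance of 1.42 Å at the product end of the path alongside an N5-C7 distance of 2.28 Å at the transition state. The forecast of 2.65 Å for N5-C7 turned out 0.37 Å too long.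

How far have the bonds come at that point? You need a convention for this: bond orders are Wiberg bond orders in the IAO basis and charges are IAO charges, at B3LYP-D3(BJ)/def2-SVP. In the new bonds the calculation has C6-C3 with a bond order of 0.31 at the transition state and N5-C7 with a bond order of 0.26. The bonds already present in the drawing stand beside them: C6-N4 with a bond order of 1.24, C3-C7 with a bond order of 2.53 and N4-N5 with a bond order of 2.29. Put as progress, C6-C3 has made 31% of its change in bond order, and N5-C7 has made 23% of its change in bond order. The two forming bonds have made 27% of their change in bond order on average. The blind forecast that the transition state would be early holds: the saddle point is early.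

What passes between the two molecules by then? Partner A has given up 0.12 e of charge at the transition state, and partner B has taken up 0.12 e of charge at the transition state.

That leaves the energy. Here is the convention: unless something else is named, barriers are counted from the separated molecules and given in electronic energy, in the gas phase, at ωB97M-V/def2-TZVP//B3LYP-D3(BJ)/def2-SVP. For the step as a whole, the calculation has a reaction energy of -52.9 kcal/mol at ωB97M-V/def2-TZVP//B3LYP-D3(BJ)/def2-SVP in the gas phase, in electronic energy, between the separate, relaxed molecules of the two sides. How does the climb divide between the partners? The 18.8 kcal/mol of electronic energy to distort partner A, the 9.2 kcal/mol of electronic energy to distort partner B and the electronic interaction energy of -17.9 kcal/mol between them add up to the barrier of 10.1 kcal/mol in electronic energy above the separated molecules at B3LYP-D3(BJ)/def2-SVP in the gas phase.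

Finally, how high is the barrier itself? One set of structures, the saddle point and the minima on both sides as optimised at B3LYP-D3(BJ)/def2-SVP, gives a barrier in electronic energy above the separated molecules in the gas phase of 10.1 kcal/mol at B3LYP-D3(BJ)/def2-SVP, 11.5 kcal/mol at M06-2X/6-31G(d), 11.6 kcal/mol at PBE0-D3(BJ)/def2-TZVP, 13.8 kcal/mol at ωB97X-D/6-311+G(d,p) and 13.1 kcal/mol at ωB97M-V/def2-TZVP. The blind forecast of 23.0 kcal/mol for the barrier in electronic energy above the separated molecules at ωB97M-V/def2-TZVP//B3LYP-D3(BJ)/def2-SVP in the gas phase turned out 9.9 kcal/mol too high.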